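The forecaster could see the drawn structures, the bonds that change, the level and the medium, and it could see no number from the calculation. The step as drawn is `CC(C)(C)[C:5]#[N+:4][CH2-:7].O=C[CH:6]=[CH2:3]>>CC(C)(C)[C:5]1=[N:4][CH2:7][CH2:3][C@H:6]1C=O`. The step drawn here, read from left to right, is a 1,3-dipolar cycloaddition of a nitrile ylide to an alkene. Partner A is `[CH2-:7][N+:4]#[C:5]C(C)(C)C`, which bears N4, C5 and C7, and partner B is `[CH2:3]=[CH:6]C=O`, which bears C3 and C6. In partner A, C7 carries the formal negative charge, N4 carries the formal positive charge, and C5 bears the tertiary butyl group. In partner B, C6 bears the aldehyde group, and C3 is the terminal carbon of the double bond. Two bonds form, C5-C6 and C7-C3. The product holds a five-membered ring. In that ring C5 and N4 are joined by a double bond, the C6-C3 double bond has become single, and C6 still bears the aldehyde group.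

The forecaster reasoned that C7 would be the most nucleophilic site of partner A. It reasoned that the aldehyde group would pull electron density away from C3 and make that end of the double bond the electrophilic one. The forecaster expected donation from C7 into the empty orbital at C3 to be the main interaction. The tertiary butyl group on C5 should hinder approach at that end, and C6 should be the less electrophilic end of the alkene. The forecaster concluded that the C7-C3 contact would be short at the transition state and that the C5-C6 contact would stay long. It also thought that a nitrile ylide would be a reactive, high-energy dipole with a small frontier gap toward an activated alkene. The forecaster expected a low barrier above the separated molecules. With long bonds and a dipole bent only slightly, the transition state should lie early along the path.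

Now to the calculation. At the transition state, the aldehyde's carbonyl group is s-trans to the reacting C6-C3 double bond. This saddle point has a single imaginary frequency of 197i cm-1. Its geometry has C5-C6 at 2.62 Å at the transition state; the forecast of 2.75 Å for C5-C6 proved 0.13 Å too long, which counts as a hit. The second new bond stands at C7-C3 at 2.48 Å. The forecast of 2.20 Å for C7-C3 proved 0.28 Å too short. Side by side, C7-C3 at the transition state, 2.48 Å, is shorter than C5-C6, 2.62 Å. Next come C5-C6 at 1.55 Å at the product end of the path and C7-C3 at 1.55 Å.

What about the energies? Here the level is ωB97M-V/def2-TZVP//B3LYP-D3(BJ)/def2-SVP in the gas phase, energies are told in electronic energy and a barrier is measured from the separated molecules, save where something else is named. Over the whole step the calculation gives a -75.2 kcal/mol reaction energy between the separate, relaxed molecules of the two sides, in electronic energy at ωB97M-V/def2-TZVP//B3LYP-D3(BJ)/def2-SVP in the gas phase. For the saddle point, one count gives a barrier that comes to 2.1 kcal/mol above the complex of the two partners, in electronic energy at ωB97M-V/def2-TZVP//B3LYP-D3(BJ)/def2-SVP in the gas phase. The other count gives a barrier that comes to -3.0 kcal/mol above the separated molecules, in electronic energy at ωB97M-V/def2-TZVP//B3LYP-D3(BJ)/def2-SVP in the gas phase. The blind forecast of 5.5 kcal/mol for the barrier in electronic energy above the separated molecules at ωB97M-V/def2-TZVP//B3LYP-D3(BJ)/def2-SVP in the gas phase proved 8.5 kcal/mol too high. The minus sign means that the saddle point lies below the separated molecules, which first bind to a complex 5.1 kcal/mol below them.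

Which pair of frontier orbitals lies closer in energy? Partner A brings the HOMO of partner A at -5.3 eV at B3LYP-D3(BJ)/def2-SVP and the LUMO of partner A at -0.2 eV at B3LYP-D3(BJ)/def2-SVP. Partner B brings the HOMO of partner B at -7.1 eV at B3LYP-D3(BJ)/def2-SVP and the LUMO of partner B at -2.0 eV at B3LYP-D3(BJ)/def2-SVP. Set against each other, the gap from the HOMO of partner B to the LUMO of partner A at B3LYP-D3(BJ)/def2-SVP, 7.0 eV, is larger than the gap from the HOMO of partner A to the LUMO of partner B at B3LYP-D3(BJ)/def2-SVP, 3.3 eV.

The next question is how much charge has crossed between the two molecules, and how far each bond has moved. Charges are IAO charges and bond orders are Wiberg bond orders in the IAO basis, at B3LYP-D3(BJ)/def2-SVP. Partner A has given up 0.21 e of charge at the transition state, and partner B has taken up 0.21 e of charge at the transition state. The two new bonds show a C5-C6 bond order of 0.12 at the transition state and a C7-C3 bond order of 0.24. The bonds already present in the partners show a C6-C3 bond order of 1.65 and a C7-N4 bond order of 1.41. The motion across the saddle point divides in its own way: C5-C6 makes up 15% of the stretching of the two forming bonds in the imaginary mode, and C7-C3 makes up 85% of the stretching of the two forming bonds in the imaginary mode. As for progress along the path, C5-C6 has made 11% of its change in bond order at the transition state, and C7-C3 has made 20% of its change in bond order. The two forming bonds have made 16% of their change in bond order on average. On the look of the transition state, the blind forecast that the transition state would be early holds: the transition state is early.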